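`C[C:4]1=[C:1](F)[CH2:8][N:9]=[N:3][CH2:2]1>>C[C:4]([C:1](F)=[CH2:8])=[CH2:2].[N:9]#[N:3]`

`C[C:4]1=[C:1](c2ccc(F)cc2)[CH2:8][N:9]=[N:3][CH2:2]1>>C[C:4]([C:1](c1ccc(F)cc1)=[CH2:8])=[CH2:2].[N:9]#[N:3]`

Each of the two reactions drawn here, read from left to right, is a retro-Diels-Alder loss of dinitrogen from a 3,6-dihydropyridazine to a diene.

Same in both the fluoro member and the 4-fluorophenyl member: a six-membered ring of four carbons and two nitrogens, running C4, C1, C8, N9, N3, C2 and back to C4. C4 carries a methyl group and is double-bonded to C1. N9 and N3 are joined by a double bond. C8 and C2 are ring methylene carbons, each bonded to one of the nitrogens. Both reactions break the same two bonds, C8-N9 and C2-N3, and the drawing shows no new link between atoms that were apart. Bond orders shift in the carbon frame as well. C8-C1 rises to a double bond. C4-C2 rises to a double bond. C1-C4 drops to a single bond. N3-N9, double in the ring, is triple in the product. The one change between the members is the group on C1: a fluorine atom bonded straight to C1 in the fluoro member, a phenyl ring bearing fluorine opposite its point of attachment in the 4-fluorophenyl member. C1 keeps all three neighbours, and it is bonded to C8, the atom that gives up its bond to N9. Products: dinitrogen, built from N3 and N9, and an open-chain diene with methylene ends C2 and C8, the methyl group on C4 and the varied group on C1.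

For either member a barrier is the height above the reactant at its lowest located minimum; a gap is called only where it is larger than 1.0 kcal/mol; the geometries come from B3LYP-D3(BJ)/def2-SVP for both levels; the numbers compared are electronic energies in the gas phase.

At B3LYP-D3(BJ)/def2-SVP, the fluoro member has a barrier of 10.7 kcal/mol and the 4-fluorophenyl member one of 11.8 kcal/mol, a gap of 1.1 kcal/mol with the fluoro member as the lower.

At ωB97M-V/def2-TZVP the barrier is 13.7 kcal/mol for the fluoro member and 14.8 kcal/mol for the 4-fluorophenyl member; the gap is 1.1 kcal/mol, and the lower barrier is the fluoro member's.

From B3LYP-D3(BJ)/def2-SVP to ωB97M-V/def2-TZVP the fluoro member's barrier moves by +3.0 kcal/mol and the 4-fluorophenyl member's by +3.0 kcal/mol: taken as the 4-fluorophenyl member's barrier less the fluoro member's, the gap is +1.1 kcal/mol before the change and after, the same to the tenth.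

For the 315 pairs counted in this class, which 253 reactions make up, the median size of a barrier's move is 3.4 kcal/mol, that of a gap's move 0.4 kcal/mol; 0.8 kcal/mol or less is the move of eight gaps in ten; where the gap is called at B3LYP-D3(BJ)/def2-SVP, in 144 pairs, the order holds at ωB97M-V/def2-TZVP in 120, turns in none and is too close to call in 24; the count takes in this pair too.

As for a further pair of this class, the gap at ωB97M-V/def2-TZVP is usually found within 0.8 kcal/mol of the gap at B3LYP-D3(BJ)/def2-SVP; a single barrier is another matter: its median move, 3.4 kcal/mol, is at least twice the gap's, 0.4 kcal/mol; these numbers are on the change of level alone, not on how true either level is.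

This pair's own move of the gap, 0.0 kcal/mol, lies within the 0.8 kcal/mol that covers eight cases of ten; the fluoro member has the lower barrier at B3LYP-D3(BJ)/def2-SVP and at ωB97M-V/def2-TZVP alike: the order holds.

How often such an estimate holds was counted on some computed cases of the class; for further cases it may hold less often.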